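How much does the barrier of this step depend on the level of theory I choose?

Good question, and we begin with the drawing: `COc1ccc([N:7]2[CH2:6][C:1](C)(C)[C:4]2=O)cc1>>COc1ccc([N:7]=[C:4]=O)cc1.C[C:1](C)=[CH2:6]`. The reactant holds a four-membered ring of one nitrogen and three carbons. N7 carries the benzene ring, whose para position bears a methoxy group. C4, the neighbour of N7, carries the carbonyl oxygen. C1 bears two methyl groups, and C6 is a methylene carbon that links C1 back to N7. As drawn, from left to right, this step is a [2+2] cycloreversion of a beta-lactam to an alkene and an isocyanate.

Now read the bonds off the two sides. C1-C4 breaks, and C6-N7 breaks. C1-C6 rises to a double bond in the alkene, and N7-C4 rises to a double bond in the isocyanate, where C4 keeps its oxygen.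

The saddle point and the minima on both sides were optimised at B3LYP-D3(BJ)/def2-SVP, and every other level is a single point on those geometries. That leaves two open questions for you. How high is the barrier at each level? And how far does each value lie from the value at the geometry's own level?

The level is B3LYP-D3(BJ)/def2-SVP in the gas phase, the energies are given in electronic energy and a barrier is counted from the reactant at its lowest located minimum, unless something else is named. We start from the level of the geometry, which gives a barrier of 55.3 kcal/mol above the reactant at its lowest located minimum, in electronic energy at B3LYP-D3(BJ)/def2-SVP in the gas phase. Keeping its basis set, the next level on those geometries yields a barrier of 55.2 kcal/mol above the reactant at its lowest located minimum, in electronic energy at B3LYP/def2-SVP//B3LYP-D3(BJ)/def2-SVP in the gas phase. Now take the other basis set, where the calculation arrives at a barrier of 52.6 kcal/mol above the reactant at its lowest located minimum, in electronic energy at B3LYP-D3(BJ)/6-31G(d)//B3LYP-D3(BJ)/def2-SVP in the gas phase. The remaining level has a barrier of 52.6 kcal/mol above the reactant at its lowest located minimum, in electronic energy at B3LYP/6-31G(d)//B3LYP-D3(BJ)/def2-SVP in the gas phase.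

What about the two ends of the path, with the isocyanate and the alkene as separate molecules? The level of the geometry has a reaction energy of 18.4 kcal/mol between the separate, relaxed molecules of the two sides, in electronic energy at B3LYP-D3(BJ)/def2-SVP in the gas phase. Its basis set at the next level carries a reaction energy of 11.6 kcal/mol between the separate, relaxed molecules of the two sides, in electronic energy at B3LYP/def2-SVP//B3LYP-D3(BJ)/def2-SVP in the gas phase. With the other basis set, the same geometries yield a reaction energy of 18.6 kcal/mol between the separate, relaxed molecules of the two sides, in electronic energy at B3LYP-D3(BJ)/6-31G(d)//B3LYP-D3(BJ)/def2-SVP in the gas phase. The remaining level comes to a reaction energy of 11.8 kcal/mol between the separate, relaxed molecules of the two sides, in electronic energy at B3LYP/6-31G(d)//B3LYP-D3(BJ)/def2-SVP in the gas phase.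

Back to the barrier, then, and to your question, taking the levels in the same order. In electronic energy in the gas phase, the change from B3LYP-D3(BJ)/def2-SVP to B3LYP/def2-SVP//B3LYP-D3(BJ)/def2-SVP moves the barrier, counted from the reactant at its lowest located minimum, by 0.1 kcal/mol: the two values count as about the same. Next, in electronic energy in the gas phase, the change from B3LYP-D3(BJ)/def2-SVP to B3LYP-D3(BJ)/6-31G(d)//B3LYP-D3(BJ)/def2-SVP lowers the barrier, counted from the reactant at its lowest located minimum, by 2.7 kcal/mol. And for the remaining level, in electronic energy in the gas phase, the change from B3LYP-D3(BJ)/def2-SVP to B3LYP/6-31G(d)//B3LYP-D3(BJ)/def2-SVP lowers the barrier, counted from the reactant at its lowest located minimum, by 2.7 kcal/mol.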